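Look at the drawing with me before any number comes in. The reactant `O=[C:1]([NH2:6])[CH2:7][C@@H:3]1[O:9][CH2:5]1` is a three-membered ring of C3, O9 and C5. C5 is the methylene corner and carries only hydrogens. C3 carries the side arm: the methylene C7, then the carbonyl carbon C1, and on C1 the amino nitrogen N6 of a primary amide. The products are `O=[C:1]=[CH2:7]` and `[O:9]=[CH:3][CH2:5][NH2:6]`.

Which bonds have to change? N6-C5 forms. C5-O9 breaks, and with it the small ring opens. C7-C3 breaks, and N6-C1 breaks. C3-O9 rises to a double bond and C1-C7 rises to a double bond. Count the reacting atoms round, N6, C5, O9, C3, C7, C1, and you have a ring of six atoms at the transition state.

What would you expect from the structures alone? A forecaster who saw no number tried this. The forecaster reasoned that an amide nitrogen should be a poor nucleophile, because its lone pair is shared with the carbonyl group. It reasoned that the small ring would need a real push to open with no acid at hand. The costly motion should therefore be nitrogen coming onto C5 while the ring opens. The forecaster thought that the rest would then come cheaply, with the oxygen pushing out C7-C3 and the carbon chain expelling nitrogen from C1. So it expected N6-C5 to change before C7-C3. With a weak nucleophile, no medium to help and strong single bonds to cut, it expected a large barrier. It expected a late transition state, with the ring open and nitrogen bonded to C5 before the fragmentation would begin. And it expected two stages through that one transition state, opening and then collapse.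

Now walk along the path. Two conventions are needed here: bond orders are Wiberg bond orders in the IAO basis, and what follows is electronic energy at B3LYP-D3(BJ)/def2-SVP in the gas phase wherever nothing else is named, with each barrier counted from the minimum at the reactant end of the path.

Where do the four bonds stand at the start of the stretch? In the calculation, 1% into the stretch of the path in which the bonds change, the electronic energy at B3LYP-D3(BJ)/def2-SVP in the gas phase stands at 20.9 kcal/mol above the minimum at the reactant end of the path; N6-C5 is 2.50 Å long (bond order 0.03), C5-O9 is 1.60 Å long (0.87), C7-C3 is 1.52 Å long (0.97), N6-C1 is 1.40 Å long (1.14).

Next, keep your eye on the pair at C5, the new bond to nitrogen and the ring bond to oxygen, and then check the two bonds that must be cut for the fragments to part. At the top of the profile, 28% into that stretch the energy stands at 55.1 kcal/mol; N6-C5 is 1.92 Å long (bond order 0.51), C5-O9 is 2.12 Å long (0.35), C7-C3 is 1.61 Å long (0.84), N6-C1 is 1.49 Å long (0.92).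

How high is that top? The calculation gives a barrier of 55.1 kcal/mol in electronic energy above the minimum at the reactant end of the path at B3LYP-D3(BJ)/def2-SVP in the gas phase. On the same geometries the second method gives a barrier of 58.3 kcal/mol in electronic energy above the minimum at the reactant end of the path at ωB97M-V/def2-TZVP//B3LYP-D3(BJ)/def2-SVP in the gas phase. On the height: the blind forecast of 55.0 kcal/mol for the barrier in electronic energy above the minimum at the reactant end of the path at B3LYP-D3(BJ)/def2-SVP in the gas phase came out 0.1 kcal/mol too low, which counts as a hit.

Do the bonds change one after the other? The calculation finds that N6-C5 reaches half of its change at 28% of the stretch of the path in which the bonds change, while C7-C3 reaches half of its change at 51% of that stretch. On the sequence: the blind forecast that N6-C5 would change before C7-C3 along the path holds: along the path N6-C5 changes before C7-C3.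

Where does the transition state lie? On its position: the forecast that the transition state would be late does not hold: judged by how far the bond changes have come, the transition state is early.

And how many stages does the path have? On its shape: the forecast that the path would run in two stages does not hold: the path has a single stage.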